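The 4-chlorophenyl member: `Clc1ccc([C:9]#[N+:5][O-:6])cc1.c1cncc([CH:1]=[CH2:3])c1>>Clc1ccc([C:9]2=[N:5][O:6][C@@H:1](c3cccnc3)[CH2:3]2)cc1`

The methyl member: `C[C:9]#[N+:5][O-:6].c1cncc([CH:1]=[CH2:3])c1>>C[C:9]1=[N:5][O:6][C@H:1](c2cccnc2)[CH2:3]1`

Taken from left to right as drawn, the one reaction is a 1,3-dipolar cycloaddition of a nitrile oxide to an alkene and so is the other.

Same in both: the alkene on the left-hand side, a pyridine ring carrying a vinyl group. C1 is the vinyl carbon attached to the pyridine ring, and C3 is the methylene end. Its partner on the left-hand side is the nitrile oxide: C9 triple-bonded to N5, N5 bonded to O6, a formal plus charge on N5, a formal minus charge on O6. The right-hand side is one molecule with no formal charges, built on a five-membered ring of C9, N5, O6, C1 and C3.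

New on the right, for both members: C9-C3 forms and O6-C1 forms. Gone: the double bond of the alkene, as C3-C1 drops to a single bond. C9-N5 is drawn triple on the left-hand side and double on the right-hand side.

The one change between the members is the group on C9. The 4-chlorophenyl member has a benzene ring there, with chlorine at the ring position opposite the bond to C9. The methyl member has a methyl group. On the left-hand side this group is bonded directly to C9 of the nitrile oxide, and on the right-hand side directly to C9 of the five-membered ring, so in each member it sits on an atom whose bonds change. The chlorine is further off, on the benzene ring.

Right-hand side less left-hand side, taken between the separate, relaxed molecules of the two sides: that is either member's reaction energy; a difference of 1.0 kcal/mol or less is too close to call; above that, the lower reaction energy is the more negative or less positive one; structures are not part of the comparison: reactants and products are those optimised at B3LYP-D3(BJ)/def2-SVP for both levels; gas phase and electronic energy are common to the four reaction energies.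

For the reaction energy at M06-2X/def2-TZVP the calculation returns -45.4 kcal/mol for the 4-chlorophenyl member and -44.0 kcal/mol for the methyl member; the difference comes to 1.4 kcal/mol, and the lower value belongs to the 4-chlorophenyl member.

The reaction energies at ωB97M-V/def2-TZVP are -49.8 kcal/mol (the 4-chlorophenyl member) and -48.3 kcal/mol (the methyl member), so that the 4-chlorophenyl member lies 1.5 kcal/mol lower.

The difference, the methyl member's reaction energy less the 4-chlorophenyl member's, is what a formal exchange would cost or give: the methyl member's reaction forwards together with the 4-chlorophenyl member's backwards.

From M06-2X/def2-TZVP to ωB97M-V/def2-TZVP, -4.4 kcal/mol is the shift of the 4-chlorophenyl member's reaction energy and -4.3 kcal/mol that of the methyl member's; the difference was +1.4 kcal/mol and becomes +1.5 kcal/mol: a change of 0.1 kcal/mol.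

Within the class (865 counted pairs from 961 reactions), 0.3 kcal/mol is the median size of a difference's change, 4.3 kcal/mol that of a reaction energy's shift; in eight pairs out of ten the change is 0.7 kcal/mol or less; a lower member can be named at M06-2X/def2-TZVP in 595 pairs: at ωB97M-V/def2-TZVP the same member is lower in 561, the other in none, and the call is too close in 34; this pair was itself counted.

For one more pair from the class, the difference at M06-2X/def2-TZVP is kept as the estimate at ωB97M-V/def2-TZVP, with 0.7 kcal/mol either way covering eight cases out of ten; in 561 of the 595 ranked pairs the lower member stays the same; one reaction energy alone shifts by 4.3 kcal/mol in the median, at least double the 0.3 kcal/mol of a difference; what is measured is the change of level, not the error of either level.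

The rule, applied to this pair, misses by 0.1 kcal/mol, within the 0.7 kcal/mol allowed; the 4-chlorophenyl member stays the lower member, at M06-2X/def2-TZVP and at ωB97M-V/def2-TZVP.

How often such an estimate holds was counted on some computed cases of the class; for further cases it may hold less often.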